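How far does the barrier of this step move between the two kinds of calculation, and what do I allow for on a next step like it?

Begin with the groups at the reacting atoms in the step as drawn, `C[C:9](=[CH2:6])[CH3:3].C[C:1](N)=[CH2:4]>>C[C:1](N)([CH3:4])[CH2:6][C:9](C)=[CH2:3]`: C1 bears an amino group and a methyl group, and C9 bears two methyl groups, one of which is C3. A class here gathers steps in which the same bonds change; in this step a carbon-carbon bond forms, a carbon-hydrogen bond forms, a carbon-hydrogen bond breaks, a carbon-carbon single bond becomes a double bond and two carbon-carbon double bonds become single bonds; its fellow members are steps that start from two molecules, from a public data set, recomputed here. For the class it counts which bonds change and which of them share an atom, nothing else in the molecules; no member has more than 10 non-hydrogen atoms.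

Now the molecules one at a time. The alkene `[CH2:6]=[C:9](C)[CH3:3]` is isobutene: C9 has a double bond to its methylene end, C6, and C3 is the methyl carbon that carries H3. The enamine `[CH2:4]=[C:1](C)N` has a double bond from C1 to its methylene end, C4. The two molecules join at C1-C6, a new bond between the methylene end of isobutene and the amino-bearing carbon of the enamine. C3-H3 breaks and C4-H3 forms. C3-C9 rises to a double bond, while C9-C6 and C1-C4 each drop to a single bond. At the saddle point, C1, C4, H3, C3, C9 and C6 make up a ring of six reacting atoms. In the product, `[CH2:3]=[C:9](C)[CH2:6][C:1](C)([CH3:4])N`, C1 now bears the amino group, two methyl groups and the methylene link C6, and C9 bears a methyl group and a new methylene end, C3.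

The geometries come from B3LYP-D3(BJ)/def2-SVP; the barriers, electronic energies in the gas phase, count from the separated molecules. +9.5 kcal/mol: by so much this step's barrier moves from B3LYP-D3(BJ)/def2-SVP, 31.8 kcal/mol, to ωB97M-V/def2-TZVP, 41.3 kcal/mol. Of its class 41 steps are computed alike: for them that move has a median of +8.4 kcal/mol, and eight of ten lie between +7.5 kcal/mol and +10.1 kcal/mol: this step lies inside that span. For a next step of this class computed alike, add the class's median to its barrier at B3LYP-D3(BJ)/def2-SVP and allow 1.7 kcal/mol either way for the barrier at ωB97M-V/def2-TZVP: of the steps counted, eight of ten or more bear that out. If nothing is added, this step's barrier at B3LYP-D3(BJ)/def2-SVP is 9.5 kcal/mol off the one at ωB97M-V/def2-TZVP; once the median is added the distance is 1.1 kcal/mol (the sum: 40.2 kcal/mol): within the allowance. This step is itself among the 41 steps counted.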